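`N#C[C@H:9]1[C:1](=O)[CH:5]=[C:3]1c1ccccn1`

Bonds to sort out here: C1-C9 breaks, and no bond forms anywhere. C1-C5 rises to a double bond. C3-C9 rises to a double bond. C5-C3 drops to a single bond. All of it happens inside one molecule, with every atom kept: `N#C[C@H:9]1[C:1](=O)[CH:5]=[C:3]1c1ccccn1>>N#C/[CH:9]=[C:3](/c1ccccn1)[CH:5]=[C:1]=O`.

The reactant `N#C[C@H:9]1[C:1](=O)[CH:5]=[C:3]1c1ccccn1` is a four-membered carbon ring with a ketone and one ring double bond in it. Going round the ring by label: C1 is the carbonyl carbon, with its oxygen outside the ring. C5 stands next to it, carries one hydrogen and is the double-bond partner of C3. C3 carries the pyridine ring, joined through the pyridine carbon next to the ring nitrogen. C9 closes the ring between C3 and C1; it holds one hydrogen and the cyano group, and it is the one stereocentre as drawn. So the atom with the cyano group is bonded directly to the carbonyl carbon, and the atom with the pyridine ring sits on its other side.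

The product `N#C/[CH:9]=[C:3](\[CH:5]=[C:1]=O)c1ccccn1` has no four-membered ring left. Its four former ring carbons form an open chain in the order C9, C3, C5, C1, and the carbonyl oxygen stays on C1 at the end of the chain. That end is a cumulated unit: C5, C1 and the oxygen in a row, joined by two double bonds. The cyano group and its hydrogen stay on C9, now a doubly bonded chain end, and the stereocentre is gone. The pyridine ring stays on C3, now the branch point of the chain, and as drawn it stands trans to the cyano group across the double bond between C3 and C9. C5 keeps its hydrogen. The pyridine ring and the cyano group themselves appear unchanged on both sides of the arrow.

A card of this reaction's class is counted over 59 reactions that we have computed ourselves, each with a path that joins its two ends; each is, as drawn, an electrocyclic ring opening of a cyclobutenone to a vinylketene; all of them have an aryl or hetaryl group as their varied group. At ωB97M-V/def2-TZVP//B3LYP-D3(BJ)/def2-SVP in the gas phase, all energies are electronic; a barrier counts from the minimum at the reactant end of the path. On the card the middle eight tenths of the barriers run from 24.1 kcal/mol to 37.2 kcal/mol, around a median of 29.2 kcal/mol. Tried on its own members, each left out in turn, the median of the others misses the calculated barrier by 4.5 kcal/mol on the mean; 20% of these estimates lie within two kcal/mol. Made without this reaction, the estimate is 29.2 kcal/mol. Computed for this reaction itself, the barrier is 25.0 kcal/mol. Among the card's barriers this one lies inside the span that holds eight of ten. The estimate is 4.2 kcal/mol too high; this miss is about as large as the card's mean error, 4.5 kcal/mol. At the saddle point, C1-C9 measures 2.11 Å to 2.17 Å in eight of ten of the card's reactions, 2.13 Å by the card's estimate and 2.14 Å in the calculation. By how far its bonds have changed, this is a central transition state.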